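Question: for the step `c1ccc(C[C:1]2=[CH:2][CH:8]=[CH:5][C@@H:4]2[SiH3:7])cc1>>c1ccc(C[C@:1]2([SiH3:7])[CH:4]=[CH:5][CH:8]=[CH:2]2)cc1`, how high is the barrier, where on the path does the transition state lie, and how do the two silicon-carbon bonds behave?

The ring as drawn has five members, all carbon. In the reactant, C4 is the saturated ring carbon and carries the silyl group plus one hydrogen. Its direct neighbour C1 is a double-bond carbon and carries the benzyl group, a methylene joined to a phenyl ring. On the other side of the drawing, C1 is saturated and carries both the silyl group and the benzyl group, while C4 is a double-bond carbon with one hydrogen. Si7-C1 forms and Si7-C4 breaks. C4-C5 and C2-C8 rise to a double bond, while C1-C2 and C8-C5 drop to a single bond.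

The step drawn here, read from left to right, is a [1,5]-sigmatropic shift of a silyl group around a cyclopentadiene ring.

The forecaster reasoned that the silyl group would need only to slide from C4 to its neighbour C1. It pictured silicon passing through a bridged arrangement above both carbons. The forecaster argued that silicon would tolerate such a bridge comfortably, and it expected an easy step. The forecaster thought that a product lying above the reactant would nudge the transition state toward the product side, but it expected a central transition state. The forecaster reasoned that silicon would stay bonded to the ring throughout, so the making of one bond and the breaking of the other would be one continuous motion. It expected a single stage through one bridged transition state, with the two bonds changing together.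

In what comes next, unless something else is named, an energy here is an electronic energy at B3LYP-D3(BJ)/def2-SVP in the gas phase, and a barrier is counted from the minimum at the reactant end of the path. Likewise, the charges are IAO charges and the bond orders are of Wiberg's kind, in the IAO basis.

The two bonds to watch are Si7-C1 and Si7-C4. On these two, at 1% of the stretch of the path in which the bonds change the electronic energy at B3LYP-D3(BJ)/def2-SVP in the gas phase is 4.6 kcal/mol above the minimum at the reactant end of the path, with Si7-C1 at 2.63 Å (bond order 0.06), Si7-C4 at 1.94 Å (0.78).

Where does the transition state lie? The transition state lies at 54% of the stretch of the path in which the bonds change. Around Si7, at 54% of the stretch of the path in which the bonds change the electronic energy at B3LYP-D3(BJ)/def2-SVP in the gas phase is 15.7 kcal/mol above the minimum at the reactant end of the path, with Si7-C1 at 2.18 Å (bond order 0.40), Si7-C4 at 2.15 Å (0.45).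

The point at 54% of that stretch is not the path's end: its energy stands 11.9 kcal/mol above the minimum at the product end of the path. The calculation gives a reaction energy in electronic energy between the minima at the two ends of the path at B3LYP-D3(BJ)/def2-SVP in the gas phase that comes to 3.8 kcal/mol.

How high is the barrier? The path has a barrier in electronic energy above the minimum at the reactant end of the path at B3LYP-D3(BJ)/def2-SVP in the gas phase that comes to 15.7 kcal/mol. Next to it stands a barrier in electronic energy above the minimum at the reactant end of the path at ωB97M-V/def2-TZVP//B3LYP-D3(BJ)/def2-SVP in the gas phase that comes to 14.1 kcal/mol. The blind forecast of 16.0 kcal/mol for the barrier in electronic energy above the minimum at the reactant end of the path at B3LYP-D3(BJ)/def2-SVP in the gas phase was 0.3 kcal/mol too high, which counts as a hit.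

On the shape of the path, the blind forecast that the path would run in one stage holds: the path runs in one stage.

Do the two silicon-carbon bonds change together or one after the other? Si7-C1 is half changed at 55% of the stretch of the path in which the bonds change, and Si7-C4 is half changed at 55% of that stretch. The blind forecast that the two bonds would change together along the path is left without a verdict here.

As to the place of the saddle point, the forecast that the transition state would be central holds: judged by how far the bond changes have come, the transition state is central.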